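Notes to self on what the barrier of this cycloaddition means. Start from the drawings. The diene `Cl/[CH:9]=[CH:8]/[CH:3]=[CH2:2]` carries a chlorine on its end carbon C9, while its other end, C2, is a plain methylene. The alkene `O=C[C:4](Br)=[CH2:5]` has both the bromine and the aldehyde group on C4, and C5 is a plain methylene. C2-C4 forms and C9-C5 forms, giving the cyclohexene `O=C[C@:4]1(Br)[CH2:2][CH:3]=[CH:8][C@@H:9](Cl)[CH2:5]1`. C2-C3, C8-C9 and C4-C5 each drop to a single bond, and C3-C8 rises to a double bond. At the saddle point the reacting atoms make a ring of six atoms, exo, with the aldehyde's carbonyl group s-cis to the C4-C5 double bond.

The forecaster reasoned that the aldehyde group would help the alkene take up electrons from the diene. It reasoned that the chlorine on the diene end would dampen the diene somewhat. The bromine was expected to get in the way at C4, and the exo arrangement was expected to bring no extra help. For the reaction energy the forecaster argued that trading two pi bonds for two sigma bonds should release energy, and that the substituents on the product ring should trim the release slightly.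

Convention for everything below: the level is ωB97M-V/def2-TZVP//B3LYP-D3(BJ)/def2-SVP in the gas phase and the energies are given in electronic energy, unless something else is named; a barrier is counted from the separated molecules. For the saddle point the calculation gives a 17.6 kcal/mol barrier in electronic energy above the separated molecules at ωB97M-V/def2-TZVP//B3LYP-D3(BJ)/def2-SVP in the gas phase. On the height of the climb, the blind forecast of 18.0 kcal/mol for the barrier in electronic energy above the separated molecules at ωB97M-V/def2-TZVP//B3LYP-D3(BJ)/def2-SVP in the gas phase came out 0.4 kcal/mol too high, which counts as a hit. The blind forecast of -36.0 kcal/mol for the reaction energy in electronic energy between the separate, relaxed molecules of the two sides at ωB97M-V/def2-TZVP//B3LYP-D3(BJ)/def2-SVP in the gas phase came out 13.1 kcal/mol too high.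

Now the kind of energy, one after another. With vibrations at absolute zero included, going from electronic energy to electronic energy with zero-point energy at B3LYP-D3(BJ)/def2-SVP in the gas phase raises the barrier, counted from the separated molecules, by 1.7 kcal/mol. Next, going from electronic energy to enthalpy at B3LYP-D3(BJ)/def2-SVP in the gas phase moves the barrier, counted from the separated molecules, by 1.0 kcal/mol, which counts as about the same. The thermal and entropic terms come next: going from electronic energy to free energy (harmonic, 1 atm) at B3LYP-D3(BJ)/def2-SVP in the gas phase raises the barrier, counted from the separated molecules, by 14.8 kcal/mol. With the other treatment of low modes, going from electronic energy to free energy (low modes after Grimme, 1 atm) at B3LYP-D3(BJ)/def2-SVP in the gas phase raises the barrier, counted from the separated molecules, by 15.4 kcal/mol. A standard state fixes the reference concentration or pressure at which each species is counted, and for dissolved species the usual choice is one mole per litre. Counted that way, the same saddle point has a 30.5 kcal/mol barrier in free energy (harmonic, 1 M) above the separated molecules at ωB97M-V/def2-TZVP//B3LYP-D3(BJ)/def2-SVP in the gas phase.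

Last, the same geometries at other levels: with the saddle point and the minima on both sides kept as optimised at B3LYP-D3(BJ)/def2-SVP, the barrier in electronic energy above the separated molecules in the gas phase comes to 10.6 kcal/mol at B3LYP-D3(BJ)/def2-SVP, 17.0 kcal/mol at M06-2X/def2-TZVP, 15.3 kcal/mol at ωB97X-D/def2-SVP, 19.1 kcal/mol at ωB97X-D/def2-TZVP and 17.6 kcal/mol at ωB97M-V/def2-TZVP.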